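On seeing `[H]/N=C\N` and `NCC=O` side by side, the forecaster thought of a fragmentation of the aminoaldehyde joined to a hydrogen shift. The whole change reads `[H]/[N:3]=[CH:9]\N.O=[CH:6][CH2:1][NH2:4]>>N[CH2:9][NH:3][CH:6]=O.[NH:4]=[CH2:1]`. As drawn, N3-C6 and C9-H4 form, while C1-C6 and N4-H4 break. The products are `N[CH2:9][NH:3][CH:6]=O` and `[CH2:1]=[NH:4]`, and the reacting atoms N3, C6, C1, N4, H4 and C9 make up a ring of six at the saddle point.

The forecaster reasoned that a strong carbon-carbon bond and a bond from nitrogen to hydrogen have to be given up while the reward from the new amide and imine groups would arrive only as the new bonds near completion. On that reasoning the barrier was expected to be a demanding one. Two features should, in the forecaster's view, keep it from being greater. The forecaster judged C9 to be suited to accept a hydride-like hydrogen, and it thought N3 a good nucleophile toward C6. The amino group on C1 was expected to help the carbon-carbon cleavage by turning into the imine nitrogen.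

For the geometry, the forecaster pictured H4 roughly between N4 and C9. The bond to N4 was expected to be clearly stretched, and the bond to C9 was expected to be still long. The forecaster reasoned that a hydrogen going from nitrogen to carbon should be displaced while the heavy atoms reorganise. The transition state as a whole was expected to be central.

The saddle point and the energies are the RGD1 data set's: electronic energies at B3LYP-D3/TZVP in the gas phase, each side as the set optimised it, each molecule on its own. The set assigned the saddle point to this reaction with a trained classifier and reports no path followed from it at a DFT level. Bond orders (Wiberg, IAO basis) and IAO charges are ours, at B3LYP-D3(BJ)/def2-SVP on the set's geometries.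

The transferred hydrogen comes up for inspection at the outset of the comparison. The optimised saddle point has C9-H4 at 1.75 Å at the transition state, with a C9-H4 bond order of 0.16. The forecast of 1.40 Å for C9-H4 came out 0.35 Å too short. On the donor side of the same hydrogen, the geometry shows N4-H4 at 1.08 Å and an N4-H4 bond order of 0.75. As to this second distance, the forecast of 1.30 Å for N4-H4 came out 0.22 Å too long.

The heavy-atom bonds are the next matter. Here the structure has N3-C6 at 1.42 Å and C1-C6 at 2.21 Å. In bond orders, the bond order of N3-C6 at the transition state, 1.03, is larger than that of C9-H4, 0.16, and the bond order of N4-H4 at the transition state, 0.75, is larger than that of C1-C6, 0.29. Expressed as shares of each bond's change, N3-C6 has made 83% of its change in bond order at the transition state, and C1-C6 has made 70% of its change in bond order. For the two bonds to H4, C9-H4 has made 18% of its change in bond order, and N4-H4 has made 19% of its change in bond order. The four shares can be condensed into one figure: on average the four forming and breaking bonds stand at 47% of their change in bond order. Regarding the position of the saddle point, the blind forecast that the transition state would be central holds: the transition state is central.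

The energies remain. The balance between the two sides is a reaction energy of -2.7 kcal/mol. The back reaction faces a reverse barrier above the separate products that comes to 48.8 kcal/mol. In the forward direction the calculation gives a barrier above the separate reactants that comes to 46.1 kcal/mol. The blind forecast of 44.0 kcal/mol for the barrier came out 2.1 kcal/mol too low.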